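What could the forecaster see? The structures, the bonds that change, the level and the medium. What stayed hidden was every number of the calculation. Put yourself in that seat, then, and read the step as drawn: `CCC(=O)[C:1]1=[CH:8][C@H:7](c2ccccc2)[N:9]=[N:4][CH2:6]1>>CCC(=O)[C:1](/[CH:8]=[CH:7]\c1ccccc1)=[CH2:6].[N:9]#[N:4]`.

Start with the left-hand side. You have a six-membered ring with two neighbouring nitrogens in it. C1 carries the propanoyl group and is double-bonded to C8. C7 carries the phenyl group, and C6 is a plain methylene. Which bonds go? C7-N9 and C6-N4 break, and the two nitrogens leave as dinitrogen. C7-C8 and C1-C6 each rise to a double bond and N4-N9 rises to a triple bond, while C8-C1 drops to a single bond. What remains on the right is a diene with the propanoyl group on C1. The step drawn here, read from left to right, is a retro-Diels-Alder loss of dinitrogen from a 3,6-dihydropyridazine to a diene.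

What would somebody make of these drawings with no computer at hand? The forecaster reasoned that the phenyl group on C7 would spread out the character developing there as the bond to N9 loosened. The forecaster expected C7-N9 to stretch beyond C6-N4. The forecaster thought C6-N4 would stretch less because the ketone could conjugate only once the double bond at C1-C6 had taken shape, but that premise is true only of conjugation with C6, since the ketone is already conjugated with C8-C1 in the reactant. Dinitrogen among the products should make the step strongly exothermic, and the forecaster concluded that the transition state would come early. The forecaster judged the loss of nitrogen to be facile, and it argued that the phenyl group and the conjugating ketone would lower the barrier somewhat.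

Now turn to the calculation. The path has a single stage.

Where do the two breaking bonds stand? Along the path you meet a C7-N9 distance of 1.53 Å at the reactant end of the path and then a C7-N9 distance of 1.99 Å at the transition state. The forecast of 2.20 Å for C7-N9 came out 0.21 Å too long.

For the other breaking bond, the computed path has a C6-N4 distance of 1.50 Å at the reactant end of the path and then a C6-N4 distance of 1.67 Å at the transition state. The forecast of 1.95 Å for C6-N4 came out 0.28 Å too long.

How far has each bond come? Fix the convention first: the bond orders are of Wiberg's kind, in the IAO basis and the charges are IAO charges, at B3LYP-D3(BJ)/def2-SVP. The calculation shows C7-N9 with a bond order of 0.48 at the transition state and C6-N4 with a bond order of 0.71. Among the carbon bonds you find C7-C8 with a bond order of 1.28, C1-C6 with a bond order of 1.16 and C8-C1 with a bond order of 1.52. The nitrogen pair stands at N4-N9 with a bond order of 2.33. Put as progress, C7-N9 has made 47% of its change in bond order, and C6-N4 has made 25% of its change in bond order. On average the two breaking bonds stand at 36% of their change in bond order. The blind forecast that the transition state would be early holds: the transition state is early.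

What of the charges on the two nitrogens? Take one nitrogen at a time. You find -0.08 e on N4 at the reactant end of the path and -0.03 e on N4 at the transition state. Beside these stand -0.09 e on N9 at the reactant end of the path and -0.06 e on N9 at the transition state.

That leaves the energies, and you need their terms before you read them. Energies are given in electronic energy at ωB97M-V/def2-TZVP//B3LYP-D3(BJ)/def2-SVP in the gas phase, unless something else is named, and a barrier is counted from the reactant at its lowest located minimum. The balance of the whole step is a reaction energy of -36.7 kcal/mol in electronic energy between the separate, relaxed molecules of the two sides at ωB97M-V/def2-TZVP//B3LYP-D3(BJ)/def2-SVP in the gas phase.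

What does a surrounding medium do to the climb? Take acetonitrile and toluene, each in two continuum models.

Going from the gas phase to a conductor-like polarizable continuum model of acetonitrile at B3LYP-D3(BJ)/def2-SVP, in electronic energy, raises the barrier, counted from the reactant at its lowest located minimum, by 2.0 kcal/mol. Going from the gas phase to the SMD (solvation model based on density) continuum model of acetonitrile at B3LYP-D3(BJ)/def2-SVP, in electronic energy, raises the barrier, counted from the reactant at its lowest located minimum, by 2.6 kcal/mol. Going from the gas phase to a conductor-like polarizable continuum model of toluene at B3LYP-D3(BJ)/def2-SVP, in electronic energy, raises the barrier, counted from the reactant at its lowest located minimum, by 1.1 kcal/mol. Going from the gas phase to the SMD (solvation model based on density) continuum model of toluene at B3LYP-D3(BJ)/def2-SVP, in electronic energy, raises the barrier, counted from the reactant at its lowest located minimum, by 1.3 kcal/mol.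

And how high is the barrier itself? Go through it method by method. Keeping the structures of the saddle point and of the minima on both sides as B3LYP-D3(BJ)/def2-SVP gave them, the barrier in electronic energy above the reactant at its lowest located minimum in the gas phase is 8.0 kcal/mol at B3LYP-D3(BJ)/def2-SVP, 7.3 kcal/mol at B3LYP/6-31G(d), 7.5 kcal/mol at B3LYP-D3(BJ)/6-31G(d), 11.5 kcal/mol at PBE0-D3(BJ)/def2-SVP and 12.7 kcal/mol at ωB97M-V/def2-TZVP. The blind forecast of 21.0 kcal/mol for the barrier in electronic energy above the reactant at its lowest located minimum at ωB97M-V/def2-TZVP//B3LYP-D3(BJ)/def2-SVP in the gas phase came out 8.3 kcal/mol too high.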